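Which atoms of this pair bond to which, and what barrier does the step have?

Begin with what sits on the reacting atoms, and take the drawing as it stands: `C[N-:2][N+:9]#[C:6]C(F)(F)F.CC[C:7]#[CH:5]>>CC[c:7]1[n:2](C)[n:9][c:6](C(F)(F)F)[cH:5]1`. As drawn, from left to right, this step is a 1,3-dipolar cycloaddition of a nitrile imine to an alkyne.

The nitrile imine is a chain of three reacting atoms, N2, N9 and C6 in a row. N2 carries a methyl group and the formal negative charge. N9, in the middle, carries the formal positive charge and no substituent. C6 is joined to N9 by a triple bond and carries a trifluoromethyl group. The other molecule is a terminal alkyne, with C5 and C7 joined by a triple bond. C5 carries one hydrogen, and C7 carries an ethyl group.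

Two bonds form, and the labels say where. C6-C5 forms between the carbon with the trifluoromethyl group and the carbon with the hydrogen. N2-C7 forms between the nitrogen with the methyl group and the carbon with the ethyl group. Neither triple bond breaks. C6-N9 is a triple bond on the left and, with the ring written in localised bonds, a double bond on the right, and C5-C7 likewise. At the saddle point, the reacting atoms N2, N9, C6, C5 and C7 form a ring of five atoms.

The product holds a new five-membered ring of three carbons and two nitrogens, in which N2 keeps its methyl group, C7 its ethyl group, C6 its trifluoromethyl group and C5 its hydrogen. It is drawn with neither formal charge.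

Gas phase, electronic energies, barriers from the separated molecules; the geometries come from B3LYP-D3(BJ)/def2-SVP. Between B3LYP-D3(BJ)/def2-SVP and ωB97M-V/def2-TZVP this step's barrier moves by +4.5 kcal/mol: from 3.5 kcal/mol to 8.0 kcal/mol. The class's own record, 103 steps computed alike: a median move of +3.5 kcal/mol, eight of ten from +2.6 kcal/mol to +4.8 kcal/mol: this step lies inside that span. In eight of ten or more of these steps the class's median, added to the barrier at B3LYP-D3(BJ)/def2-SVP, gave the barrier at ωB97M-V/def2-TZVP to within 1.3 kcal/mol: on a next step of the class computed alike allow for that much. This step's own sum, 7.0 kcal/mol, misses its barrier at ωB97M-V/def2-TZVP by 1.0 kcal/mol: within the allowance.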